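`C[c:10]1[n:2][n:11][cH:4][n:6][n:3]1.COC(=O)[CH:5]=[CH2:8]>>COC(=O)[C@@H:5]1[C@:10]2(C)[N:2]=[N:11][C@@H:4]([N:6]=[N:3]2)[CH2:8]1`

`C[c:10]1[n:2][n:11][cH:4][n:6][n:3]1.[CH2:5]=[CH2:8]>>C[C@@:10]12[N:2]=[N:11][C@@H:4]([N:6]=[N:3]1)[CH2:8][CH2:5]2`

The two reactions shown share their class: either one, taken from left to right as drawn, is a Diels-Alder reaction of an azine with an alkene or allene.

One change between the two: the methoxycarbonyl member has a methoxycarbonyl group on C5 where the hydrogen member has a hydrogen. Left-hand side, both members: a six-membered ring of C10, N2, N11, C4, N6 and N3 with a methyl group on C10, plus an alkene with the double bond C5-C8. That alkene is methyl acrylate in the methoxycarbonyl member and ethene in the hydrogen member. Right-hand side, both members: one bicyclic molecule, with C10 and C4 joined by three two-atom bridges, N2-N11, N3-N6 and C5-C8. Two new bonds appear on that side: C10-C5 and C4-C8. C5-C8 drops to a single bond. Around the ring, C10-N2, C10-N3, N6-C4 and N11-C4 each drop to a single bond, and N2-N11 and N3-N6 each rise to a double bond. As drawn, no bond between these atoms is gone altogether. The changed group stands on C5 on both sides: on the left on an atom of the double bond, on the right on an atom bonded to C10 and C8. So it sits directly on an atom whose bonds change, and on the right it is next to C10.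

Either member's reaction energy is a difference between the separate, relaxed molecules of the two sides: right-hand side less left-hand side; the same structures, those optimised at B3LYP-D3(BJ)/def2-SVP, are used at both levels; a difference of 1.0 kcal/mol or less is too close to call; above that, the lower reaction energy is the more negative or less positive one; the four reaction energies are electronic energies, computed for the gas phase.

At B3LYP-D3(BJ)/def2-SVP the reaction energy of the methoxycarbonyl member is -21.0 kcal/mol and that of the hydrogen member -24.9 kcal/mol: a difference of 3.9 kcal/mol, and the hydrogen member lies lower.

The methoxycarbonyl member's reaction energy at B3LYP-D3(BJ)/def2-TZVP amounts to -15.0 kcal/mol, the hydrogen member's to -20.2 kcal/mol; the difference comes to 5.2 kcal/mol, and the lower value belongs to the hydrogen member.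

The hydrogen member's reaction energy less the methoxycarbonyl member's equals the energy of an exchange on paper, in which the hydrogen member's reaction runs forwards and the methoxycarbonyl member's backwards.

On going from B3LYP-D3(BJ)/def2-SVP to B3LYP-D3(BJ)/def2-TZVP the reaction energy of the methoxycarbonyl member shifts by +6.0 kcal/mol, the one of the hydrogen member by +4.7 kcal/mol; with its sign, the difference is -3.9 kcal/mol before and -5.2 kcal/mol after the change, 1.3 kcal/mol apart.

Within the class (319 counted pairs from 277 reactions), by size, reaction energies shift by 5.9 kcal/mol in the median and differences change by 0.6 kcal/mol; eight in ten differences change by no more than 1.2 kcal/mol; for the 233 pairs that can be ranked at B3LYP-D3(BJ)/def2-SVP, the ranking at B3LYP-D3(BJ)/def2-TZVP is the same in 206, reversed in none and too close to call in 27; this pair is one of the pairs counted for the class.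

In the case of one more pair from this class, estimate the difference at B3LYP-D3(BJ)/def2-TZVP by the one at B3LYP-D3(BJ)/def2-SVP; eight times out of ten the two lie within 1.2 kcal/mol; of the 233 ranked pairs the ranking survives in 206; for a single reaction energy the median shift is 5.9 kcal/mol: at least twice a difference's 0.6 kcal/mol; whether either level is right in itself, these counts do not say.

This pair: a change of 1.3 kcal/mol in the difference, outside the 1.2 kcal/mol that covers eight pairs in ten; at B3LYP-D3(BJ)/def2-SVP as at B3LYP-D3(BJ)/def2-TZVP, the lower reaction energy belongs to the hydrogen member.

How often such an estimate holds was counted on some computed cases of the class; for further cases it may hold less often.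

B3LYP-D3(BJ)/def2-TZVP puts the reaction energies too high: on the same geometries ωB97M-V/def2-TZVP gives -23.9 kcal/mol for the methoxycarbonyl member and -27.8 kcal/mol for the hydrogen member.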